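Take the groups on the reacting atoms before anything else, as you see them in `COC(=O)[C:6](C#N)=[N+:5]=[N-:4].CN(C)C(=O)[C:8]#[N:9]>>COC(=O)[C@:6]1(C#N)[N:5]=[N:4][N:9]=[C:8]1C(=O)N(C)C`. The step drawn here, read from left to right, is a 1,3-dipolar cycloaddition of a diazo compound to a nitrile. What stands on the left? The diazo compound `COC(=O)[C:6](C#N)=[N+:5]=[N-:4]` has its diazo carbon, C6, bearing two groups, a methyl ester and a cyano group. From C6 the chain runs on to N5, which carries a formal plus charge, and ends at N4, which carries a formal minus charge. And the other molecule? The nitrile `CN(C)C(=O)[C:8]#[N:9]` has a dimethylamide group on its nitrile carbon, C8, joined there through the amide carbonyl carbon. C8 is triply bonded to N9, the end nitrogen, which bears no other group. Note that the diazo compound holds a cyano group of its own: that group sits on C6 and stays as it is, and the nitrile that reacts is the one at C8 and N9. Which atoms meet? Two bonds form: C6-C8, between the two carbons, and N4-N9, between the two end nitrogens. C6-N5 drops to a single bond, and C8-N9 goes from a triple bond to a double bond. No bond breaks as drawn. What do you get? A new ring of five atoms, running C6, N5, N4, N9, C8, in which N5 and N4 carry no formal charge. C6 now bears four single bonds, to N5, C8, the ester group and the cyano group, and it is drawn as a stereocentre. C8 bears the dimethylamide group and its double bond to N9.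

Geometries from B3LYP-D3(BJ)/def2-SVP; on them electronic energies in the gas phase, barriers from the separated molecules. The barrier of this step: 20.1 kcal/mol at B3LYP-D3(BJ)/def2-SVP; 24.7 kcal/mol at B3LYP-D3(BJ)/def2-TZVP; the move, +4.6 kcal/mol. The 44 steps of its class computed alike show +3.0 kcal/mol in the median for that change, eight of ten between +2.3 kcal/mol and +5.6 kcal/mol: this step lies inside that span. What to allow for on a next step of this class computed alike: 2.6 kcal/mol around the barrier at B3LYP-D3(BJ)/def2-SVP with the class's median added, as in eight of ten or more of these steps. On this step itself 20.1 kcal/mol with the median added gives 23.1 kcal/mol, 1.6 kcal/mol from the 24.7 kcal/mol at B3LYP-D3(BJ)/def2-TZVP: within that allowance; taken as it is, the barrier at B3LYP-D3(BJ)/def2-SVP misses that at B3LYP-D3(BJ)/def2-TZVP by 4.6 kcal/mol; this step is one of the 44 steps counted.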